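Student: In `C[CH:3]([NH2:2])[O:8][C:1](=O)O`, how does the amino group end up on the carboxyl carbon, and which bonds move when?

Look at the ring of four atoms in which everything happens: C1, O8, C3 and N2. In the reactant, written with labels as `C[CH:3]([O:8][C:1](=O)O)[NH2:2]`, three sides of that ring are already bonds. C1 is the carboxyl carbon, and it hangs on O8. O8 is bonded to C3, the carbon that also carries the methyl group. C3 in turn holds the amino nitrogen N2. The fourth side, between N2 and C1, is open.

Now compare with the products, `C[CH:3]=[O:8]` and `O=[C:1](O)[NH2:2]`. The nitrogen has changed partners. C1-N2 forms, closing the fourth side of the ring. C1-O8 breaks, and C3-N2 breaks as well. C3-O8 rises to a double bond, which gives the carbonyl group of the aldehyde. Two opposite sides of the ring are kept or made, two are lost, and the molecule falls into two fragments.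

That leaves several questions which the drawn structures cannot settle. How high is the climb? Where on the path does the transition state lie? And do the three bonds that form or break change together, or one after the other?

Two conventions are needed for the walk along the path. For the energies, unless something else is named, an energy here is an electronic energy at B3LYP-D3(BJ)/def2-SVP in the gas phase, and a barrier is counted from the minimum at the reactant end of the path. For the bonds, charges are IAO charges and bond orders are Wiberg bond orders in the IAO basis.

Start at the reactant end, and look at the gap between the nitrogen and the carboxyl carbon, and at the two bonds that are to go. The calculation gives this situation: 3% into the stretch of the path in which the bonds change, the electronic energy at B3LYP-D3(BJ)/def2-SVP in the gas phase stands at 14.4 kcal/mol above the minimum at the reactant end of the path; C1-N2 is 2.27 Å long (bond order 0.05), C1-O8 is 1.39 Å long (0.94), C3-N2 is 1.43 Å long (1.06).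

Next comes the top of the path. The calculation finds that the transition state comes at 47% of the stretch of the path in which the bonds change, and that judged by how far the bond changes have come, the transition state is central. For the height of that point it gives a barrier of 44.6 kcal/mol in electronic energy above the minimum at the reactant end of the path at B3LYP-D3(BJ)/def2-SVP in the gas phase. On the same geometries, the second method gives a barrier of 45.7 kcal/mol in electronic energy above the minimum at the reactant end of the path at ωB97M-V/def2-TZVP//B3LYP-D3(BJ)/def2-SVP in the gas phase.

Now to your question about sequence. The nitrogen is involved in two of the changes: it has to let go of one carbon and take hold of another. Which of these two comes along sooner? By the calculation, along the path C3-N2 lags behind C1-N2. The oxygen side can be asked about in the same manner, and there along the path C3-N2 lags behind C1-O8. As for the overall form of the profile, the path runs in one stage.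

Finally go to the product end and look at the same three distances again, now with the two fragments in mind. There, 98% into the stretch of the path in which the bonds change, the electronic energy at B3LYP-D3(BJ)/def2-SVP in the gas phase stands at 13.4 kcal/mol above the minimum at the reactant end of the path; C1-N2 is 1.40 Å long (bond order 1.09), C1-O8 is 2.61 Å long (0.00), C3-N2 is 2.39 Å long (0.09).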